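`C[N:4]([C:2](c1cccnc1)=[O:1])[Si:9](C)(C)C`

N4 carries a methyl group and a trimethylsilyl group, and it is also bonded to C2, which bears a pyridine ring and the doubly bonded O1. The step as drawn is `C[N:4]([C:2](c1cccnc1)=[O:1])[Si:9](C)(C)C>>C/[N:4]=[C:2](\c1cccnc1)[O:1][Si:9](C)(C)C`. On the right-hand side silicon sits on O1, while N4 keeps its methyl group and is doubly bonded to C2. Si9-O1 forms and Si9-N4 breaks. N4-C2 rises to a double bond and C2-O1 drops to a single bond. As drawn, from left to right, this step is a 1,3-shift of a silyl group from nitrogen to oxygen.

From these structures the forecaster pictured silicon bound briefly to both N4 and O1. The forecaster reasoned that silicon would tolerate this arrangement. The cyclic arrangement should carry a cost, and the amide conjugation should be partly disrupted at the crossing point. The forecaster argued that the pyridine ring would slightly weaken the donation of the nitrogen lone pair into the carbonyl group, and that N4 would then give up silicon more willingly. The forecaster expected a barrier that could still be crossed. The forecaster judged the silicon-oxygen bond stronger than the silicon-nitrogen bond, and it reasoned that the imidate would lose the amide stabilization. It expected these effects to nearly cancel, with the balance leaning toward the product.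

For the energies that come next, the level is ωB97M-V/def2-TZVP//B3LYP-D3(BJ)/def2-SVP in the gas phase and the energies are given in electronic energy, unless something else is named; a barrier is counted from the reactant at its lowest located minimum. The calculation finds a barrier of 15.0 kcal/mol in electronic energy above the reactant at its lowest located minimum at ωB97M-V/def2-TZVP//B3LYP-D3(BJ)/def2-SVP in the gas phase. The blind forecast of 27.0 kcal/mol for the barrier in electronic energy above the reactant at its lowest located minimum at ωB97M-V/def2-TZVP//B3LYP-D3(BJ)/def2-SVP in the gas phase lies 12.0 kcal/mol over the calculated value.

Zero-point energy is the vibrational energy that a molecule retains at absolute zero. With this term included, the step has a barrier of 14.5 kcal/mol in electronic energy with zero-point energy above the reactant at its lowest located minimum at ωB97M-V/def2-TZVP//B3LYP-D3(BJ)/def2-SVP in the gas phase. Enthalpy gives a barrier of 14.1 kcal/mol in enthalpy above the reactant at its lowest located minimum at ωB97M-V/def2-TZVP//B3LYP-D3(BJ)/def2-SVP in the gas phase. Free energy comes next, with a barrier of 15.2 kcal/mol in free energy (harmonic, 1 atm) above the reactant at its lowest located minimum at ωB97M-V/def2-TZVP//B3LYP-D3(BJ)/def2-SVP in the gas phase. A change of standard state gives a barrier of 15.2 kcal/mol in free energy (harmonic, 1 M) above the reactant at its lowest located minimum at ωB97M-V/def2-TZVP//B3LYP-D3(BJ)/def2-SVP in the gas phase. The treatment of low modes brings a barrier of 15.0 kcal/mol in free energy (low modes after Grimme, 1 atm) above the reactant at its lowest located minimum at ωB97M-V/def2-TZVP//B3LYP-D3(BJ)/def2-SVP in the gas phase. With both changes in place, the step has a barrier of 15.0 kcal/mol in free energy (low modes after Grimme, 1 M) above the reactant at its lowest located minimum at ωB97M-V/def2-TZVP//B3LYP-D3(BJ)/def2-SVP in the gas phase.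

The level of theory is the next thing to vary. Keeping the structures of the saddle point and of the minima on both sides as B3LYP-D3(BJ)/def2-SVP gave them, the barrier in electronic energy above the reactant at its lowest located minimum in the gas phase is 16.8 kcal/mol at B3LYP-D3(BJ)/def2-SVP, 14.8 kcal/mol at B3LYP/6-31G(d), 16.2 kcal/mol at M06-2X/def2-TZVP, 16.5 kcal/mol at ωB97X-D/def2-TZVP and 15.0 kcal/mol at ωB97M-V/def2-TZVP. Set against the level of the geometries, going from B3LYP-D3(BJ)/def2-SVP to B3LYP/6-31G(d)//B3LYP-D3(BJ)/def2-SVP, in electronic energy in the gas phase, lowers the barrier, counted from the reactant at its lowest located minimum, by 2.0 kcal/mol. In the same comparison, going from B3LYP-D3(BJ)/def2-SVP to M06-2X/def2-TZVP//B3LYP-D3(BJ)/def2-SVP, in electronic energy in the gas phase, moves the barrier, counted from the reactant at its lowest located minimum, by 0.6 kcal/mol, which counts as about the same. Next, going from B3LYP-D3(BJ)/def2-SVP to ωB97X-D/def2-TZVP//B3LYP-D3(BJ)/def2-SVP, in electronic energy in the gas phase, moves the barrier, counted from the reactant at its lowest located minimum, by 0.3 kcal/mol, which counts as about the same.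

Continuum models of a solvent come last. Going from the gas phase to a conductor-like polarizable continuum model of acetonitrile at B3LYP-D3(BJ)/def2-SVP, in electronic energy, raises the barrier, counted from the reactant at its lowest located minimum, by 1.3 kcal/mol. Next, going from the gas phase to the SMD (solvation model based on density) continuum model of acetonitrile at B3LYP-D3(BJ)/def2-SVP, in electronic energy, moves the barrier, counted from the reactant at its lowest located minimum, by 0.8 kcal/mol, which counts as about the same. For the other solvent, going from the gas phase to a conductor-like polarizable continuum model of toluene at B3LYP-D3(BJ)/def2-SVP, in electronic energy, moves the barrier, counted from the reactant at its lowest located minimum, by 0.7 kcal/mol, which counts as about the same. Finally, going from the gas phase to the SMD (solvation model based on density) continuum model of toluene at B3LYP-D3(BJ)/def2-SVP, in electronic energy, moves the barrier, counted from the reactant at its lowest located minimum, by 0.3 kcal/mol, which counts as about the same.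

The path ends with a reaction energy in electronic energy between the minima at the two ends of the path at ωB97M-V/def2-TZVP//B3LYP-D3(BJ)/def2-SVP in the gas phase that comes to 1.8 kcal/mol. The step has a reaction energy in electronic energy between the separate, relaxed molecules of the two sides at ωB97M-V/def2-TZVP//B3LYP-D3(BJ)/def2-SVP in the gas phase that comes to 1.8 kcal/mol. The calculation also yields a reaction energy in electronic energy between the minima at the two ends of the path at B3LYP-D3(BJ)/def2-SVP in the gas phase that comes to 3.4 kcal/mol. The blind forecast of -2.0 kcal/mol for the reaction energy in electronic energy between the separate, relaxed molecules of the two sides at ωB97M-V/def2-TZVP//B3LYP-D3(BJ)/def2-SVP in the gas phase lies 3.8 kcal/mol under the calculated value.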